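`C/[N+:4]([O-:7])=[CH:8]/c1cccs1.COB(OC)[C:6]#[CH:3]`

Let us start with what sits on the reacting atoms. C8 carries a thienyl ring and one hydrogen, and it is double-bonded to N4. N4 carries a methyl group and O7, which bears the negative charge. In the other partner, C6 carries the dimethoxyboryl group, and C3 at the other end of the triple bond carries a hydrogen. We write the step on the board as `C/[N+:4]([O-:7])=[CH:8]/c1cccs1.COB(OC)[C:6]#[CH:3]>>COB(OC)[C:6]1=[CH:3][C@H:8](c2cccs2)[N:4](C)[O:7]1`.

The step drawn here, read from left to right, is a 1,3-dipolar cycloaddition of a nitrone to an alkyne.

C8-C3 forms, O7-C6 forms, C3-C6 drops from a triple to a double bond, and C8-N4 drops to a single bond. The product contains a ring of five atoms.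

How high should the climb be from these structures alone? The forecaster reasoned that the barrier would depend on the frontier orbital match and on the distortion of each partner. It expected the linear alkyne to bend and the nitrone to give up its delocalization. It reasoned that the empty boron p orbital should lower the acceptor orbital of the alkyne, which should make the barrier smaller than for an unactivated alkyne. For the overall energy, the forecaster reasoned that two pi bonds would be traded for two sigma bonds. It expected the high-energy pi system of the alkyne to add to the energy released, and it expected some loss from the thienyl conjugation.

Now we turn to the calculation, and energies are given in electronic energy at ωB97M-V/def2-TZVP//B3LYP-D3(BJ)/def2-SVP in the gas phase, unless something else is named, and a barrier is counted from the complex of the two partners. For the saddle point we write down a barrier in electronic energy above the complex of the two partners at ωB97M-V/def2-TZVP//B3LYP-D3(BJ)/def2-SVP in the gas phase that comes to 23.9 kcal/mol.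

The blind forecast of 14.0 kcal/mol for the barrier in electronic energy above the complex of the two partners at ωB97M-V/def2-TZVP//B3LYP-D3(BJ)/def2-SVP in the gas phase was 9.9 kcal/mol too low.

Let us walk through the kinds of energy, one column at a time. The zero-point column holds a barrier in electronic energy with zero-point energy above the complex of the two partners at ωB97M-V/def2-TZVP//B3LYP-D3(BJ)/def2-SVP in the gas phase that comes to 23.8 kcal/mol.

The enthalpy of activation is the enthalpy difference between the saddle point and the minimum we start from, which is the electronic energy plus the zero-point and thermal terms.

In the next column we have a barrier in enthalpy above the complex of the two partners at ωB97M-V/def2-TZVP//B3LYP-D3(BJ)/def2-SVP in the gas phase that comes to 23.0 kcal/mol. The column after it holds a barrier in free energy (harmonic, 1 atm) above the complex of the two partners at ωB97M-V/def2-TZVP//B3LYP-D3(BJ)/def2-SVP in the gas phase that comes to 25.2 kcal/mol. Treating the low modes differently brings a barrier in free energy (low modes after Grimme, 1 atm) above the complex of the two partners at ωB97M-V/def2-TZVP//B3LYP-D3(BJ)/def2-SVP in the gas phase that comes to 24.8 kcal/mol. Changing the standard state, we note a barrier in free energy (harmonic, 1 M) above the complex of the two partners at ωB97M-V/def2-TZVP//B3LYP-D3(BJ)/def2-SVP in the gas phase that comes to 25.2 kcal/mol, and beside it a barrier in free energy (low modes after Grimme, 1 M) above the complex of the two partners at ωB97M-V/def2-TZVP//B3LYP-D3(BJ)/def2-SVP in the gas phase that comes to 24.8 kcal/mol.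

Now we keep the structures and change the method, and on the geometries optimised at B3LYP-D3(BJ)/def2-SVP, the saddle point's and those of the minima on both sides, the barrier in electronic energy above the complex of the two partners in the gas phase comes to 21.6 kcal/mol at B3LYP-D3(BJ)/def2-SVP, 24.9 kcal/mol at M06-2X/6-311+G(d,p), 24.9 kcal/mol at ωB97X-D/def2-TZVP and 23.9 kcal/mol at ωB97M-V/def2-TZVP. We mark the two shifts on the board.

Set against B3LYP-D3(BJ)/def2-SVP, M06-2X/6-311+G(d,p)//B3LYP-D3(BJ)/def2-SVP raises the barrier, counted from the complex of the two partners, by 3.3 kcal/mol, both in electronic energy in the gas phase.

Set against B3LYP-D3(BJ)/def2-SVP, ωB97X-D/def2-TZVP//B3LYP-D3(BJ)/def2-SVP raises the barrier, counted from the complex of the two partners, by 3.3 kcal/mol, both in electronic energy in the gas phase.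

Where does the step lead? It ends with a -27.3 kcal/mol reaction energy in electronic energy between the minima at the two ends of the path at ωB97M-V/def2-TZVP//B3LYP-D3(BJ)/def2-SVP in the gas phase. We also note a -22.1 kcal/mol reaction energy in electronic energy between the minima at the two ends of the path at B3LYP-D3(BJ)/def2-SVP in the gas phase.

The blind forecast of -42.0 kcal/mol for the reaction energy in electronic energy between the minima at the two ends of the path at ωB97M-V/def2-TZVP//B3LYP-D3(BJ)/def2-SVP in the gas phase was 14.7 kcal/mol too low.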